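`C[C:4](=[CH:9][CH-:7][N+:2](c1ccc([N+](=O)[O-])cc1)=[CH2:6])[CH3:1]>>C[C:4](/[CH:9]=[CH:7]\[N:2](c1ccc([N+](=O)[O-])cc1)[CH3:6])=[CH2:1]`

`C[C:4](=[CH:9][CH-:7][N+:2](c1ccco1)=[CH2:6])[CH3:1]>>C[C:4](/[CH:9]=[CH:7]\[N:2](c1ccco1)[CH3:6])=[CH2:1]`

The pair shown is made of two reactions of a single class: each time, from left to right as drawn, a [1,6] shift of hydrogen from a methyl group, cis to the dipole on the far carbon of the vinyl group, to the methylene end of a vinyl azomethine ylide, giving an N-methyl-1-aminodiene.

The 4-nitrophenyl member and the 2-furyl member share one reacting chain of atoms, C1, C4, C9, C7, N2 and C6, with H1 on C1 on the left-hand side. That left-hand side is in each case the ylide: N2 carries a formal positive charge and a double bond to the methylene carbon C6, C7 carries a formal negative charge, and C9 is double-bonded to C4, which bears the methyl carbon C1 and a second methyl group. The right-hand side is the aminodiene, with no formal charge on N2 or C7; there C6 is a methyl carbon and C1 a methylene end. H1-C6 is the new bond on the right-hand side, and H1-C1 is lost. N2-C6 drops to a single bond, as does C4-C9, while C1-C4 and C9-C7 each rise to a double bond. The one group changed is the substituent on N2: a 4-nitrophenyl group in the 4-nitrophenyl member, a 2-furyl group in the 2-furyl member. On both sides of each reaction this group sits directly on N2, an atom whose bonds change, and N2 links it to C6 and C7. In the 4-nitrophenyl group, the nitro group stands on the ring carbon opposite the one bonded to N2. The 2-furyl group is a five-membered ring with one oxygen atom, joined to nitrogen through the ring carbon next to that oxygen.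

Which member has the lower, that is the more negative, reaction energy is said only for differences above 1.0 kcal/mol; neither the level nor the medium changes: each number is a reaction energy at B3LYP-D3(BJ)/def2-SVP in the gas phase; a reaction energy is, for both members, the difference between the reactant and the product, each at its lowest located minimum, left-hand side subtracted from right-hand side; the four numbers rest on the structures optimised at B3LYP-D3(BJ)/def2-SVP, on which the harmonic frequencies are computed at the same level; the conditions behind a free energy are an ideal gas at 1 atm for each molecule, and 298.15 K. For the reaction energy in electronic energy the calculation returns -28.4 kcal/mol for the 4-nitrophenyl member and -25.9 kcal/mol for the 2-furyl member; the two differ by 2.5 kcal/mol, with the 4-nitrophenyl member the lower. In free energy the reaction energy of the 4-nitrophenyl member is -25.7 kcal/mol and that of the 2-furyl member -24.8 kcal/mol, 0.9 kcal/mol from each other: no lower member is named. The difference, the 2-furyl member's reaction energy less the 4-nitrophenyl member's, is itself a reaction energy: that of a formal exchange, the 2-furyl member's reaction run forwards and the 4-nitrophenyl member's run backwards. From electronic energy to free energy, +2.7 kcal/mol is the shift of the 4-nitrophenyl member's reaction energy and +1.1 kcal/mol that of the 2-furyl member's: the difference goes from +2.5 kcal/mol to +0.9 kcal/mol, a change of 1.6 kcal/mol. The count for this class covers 58 pairs built from 63 reactions: a pair's difference changes by a median of 0.4 kcal/mol, against 1.4 kcal/mol for a reaction energy alone, both as sizes; in eight pairs out of ten the change is 1.4 kcal/mol or less; of 51 pairs with a lower member in electronic energy, that member is still the lower in free energy in 48, the other one in none, and the call is too close in 3; the pairs counted for the class include this pair. Looking ahead to the next pair of this class, the difference in electronic energy is kept as the estimate in free energy, with 1.4 kcal/mol either way covering eight cases out of ten; in 48 of the 51 ranked pairs the lower member stays the same; one reaction energy alone shifts by 1.4 kcal/mol in the median, at least double the 0.4 kcal/mol of a difference; agreement between the two settings is counted; the accuracy of the harmonic treatment is a separate matter. In this pair the difference changes by 1.6 kcal/mol, outside the rule's 1.4 kcal/mol; the 4-nitrophenyl member lies lower in electronic energy, while in free energy no lower member can be named.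

How often such an estimate holds was counted on some computed cases of the class; for further cases it may hold less often.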